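The forecaster saw the drawn structures, the list of bonds that change, the level and the medium. It saw no energy, no length and no bond order from the calculation.

What do the structures show? The reactant `[N:8]1=[CH:1][NH:9][CH2:4][CH2:2]1` is a five-membered ring with two nitrogen atoms and two neighbouring methylene carbons, C4 and C2. In the product `[N:8](/[CH:1]=[NH+:9]\[CH2-:4])=[CH2:2]` the ring is open. C4-C2 breaks, and it is the only bond that does. As drawn, C4 ends with a formal negative charge, N9 with a formal positive one, and C2 sits in a terminal double bond to N8, while C1-N8 drops to a single bond and C1-N9 rises to a double bond.

How would the electrons move? The forecaster pictured the lone pair on N9 pushing toward C1 while the released pair stayed on C4. It reasoned that this push should give the breaking bond only limited help. The forecaster mistakenly thought that the carbanion at C4 would be steadied by the neighbouring positive nitrogen alone, whereas conjugation also spreads its charge onto C1 and C2.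

Where would the open chain lie in energy? The forecaster argued that separated charge without solvent or counterion should place the product high above the neutral ring. It reasoned that the ring would release nothing on opening. From this the forecaster concluded that the barrier should exceed usual pericyclic values, and that the transition state would look like the product. It expected C4-C2 to be stretched beyond a single bond at that point, with the charged ends largely developed.

Now to the computed path, beginning with the geometry of the breaking bond. The optimised ring has C4-C2 measuring 1.55 Å at the reactant end of the path, and the saddle point has C4-C2 measuring 2.61 Å at the transition state. On this distance, the forecast of 2.15 Å for C4-C2 is 0.46 Å shorter than the calculated value.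

How far have the bonds come at that point? A note on terms: bond orders are Wiberg bond orders in the IAO basis and charges are IAO charges, at B3LYP-D3(BJ)/def2-SVP. The saddle point shows a bond order of 0.39 for C4-C2 at the transition state, and C4-C2 has made 77% of its change in bond order. Beside it stand a bond order of 1.26 for C4-N9, a bond order of 1.53 for C2-N8 and a bond order of 1.49 for C1-N8. Along the path the bonds change in one stage.

What of the charge on the two methylene carbons? The calculation puts -0.15 e on C4 at the reactant end of the path and -0.34 e on C4 at the transition state. For the other carbon it has -0.14 e on C2 at the reactant end of the path and -0.19 e on C2 at the transition state.

Where on the path does the saddle point sit? The blind forecast that the transition state would be late holds: the saddle point is late.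

How high is the climb? By convention, energies are given in electronic energy at M06-2X/def2-TZVP//B3LYP-D3(BJ)/def2-SVP in the gas phase, unless something else is named, and a barrier is counted from the minimum at the reactant end of the path. The open chain lies at a reaction energy in electronic energy between the minima at the two ends of the path at M06-2X/def2-TZVP//B3LYP-D3(BJ)/def2-SVP in the gas phase that comes to 52.1 kcal/mol. Two further levels were applied to the same geometries: the barrier in electronic energy above the minimum at the reactant end of the path in the gas phase, always with the saddle point and the minima on both sides as optimised at B3LYP-D3(BJ)/def2-SVP, comes to 50.4 kcal/mol at B3LYP-D3(BJ)/def2-SVP, 59.7 kcal/mol at ωB97M-V/def2-TZVP and 57.2 kcal/mol at M06-2X/def2-TZVP. As to the height, the blind forecast of 58.0 kcal/mol for the barrier in electronic energy above the minimum at the reactant end of the path at M06-2X/def2-TZVP//B3LYP-D3(BJ)/def2-SVP in the gas phase lies 0.8 kcal/mol over the calculated value and counts as a hit.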